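Which groups sit on the reacting atoms in `Clc1ccc([C:1]#[N+:8][S-:6])cc1.CC(C)(C)[C:9]#[CH:2]>>CC(C)(C)[c:9]1[s:6][n:8][c:1](-c2ccc(Cl)cc2)[cH:2]1`? C1 carries a para-chlorophenyl ring, C9 a tert-butyl group, and C2 a hydrogen.

The step drawn here, read from left to right, is a 1,3-dipolar cycloaddition of a nitrile sulfide to an alkyne.

What is the first molecule on the left? `[S-:6][N+:8]#[C:1]c1ccc(Cl)cc1` is the nitrile sulfide of para-chlorobenzonitrile: a chain of C1, N8 and S6, with a triple bond between C1 and N8, a formal positive charge on N8 and a formal negative charge on S6.

What is its partner? `[CH:2]#[C:9]C(C)(C)C` is tert-butylacetylene, a terminal alkyne whose triple bond is C2-C9.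

What stands on the right? `CC(C)(C)c1cc(-c2ccc(Cl)cc2)ns1` is a single molecule, an isothiazole: a five-membered ring of three carbons, one nitrogen and one sulfur, with the para-chlorophenyl and tert-butyl groups as its substituents. Its drawing has formal charges on none of its atoms.

Which bonds are new? Two bonds form. C1-C2 joins the nitrile sulfide's carbon to the hydrogen-bearing end of the alkyne, and S6-C9 joins its sulfur to the alkyne carbon that holds the tert-butyl group.

What becomes of the two triple bonds? C1-N8 is a triple bond on the left and a double bond in the ring, and C2-C9 likewise.

Both reaction energies are taken between the separate, relaxed molecules of the two sides, the reactant side's energy being taken off the product side's; energies, geometries and harmonic frequencies alike come from B3LYP-D3(BJ)/def2-SVP, gas phase; throughout this class two molecules become one; 298.15 K, every species an ideal gas at 1 atm. A correction of +16.4 kcal/mol leads from this step's reaction energy of -81.4 kcal/mol in electronic energy to -65.0 kcal/mol in free energy. The entropy term alone comes to +13.3 kcal/mol: the product is one molecule where two moved and turned freely, and that motion is now vibration; the remaining +3.1 kcal/mol of the correction comes from zero-point energy and thermal enthalpy. Leaving the class aside and counting all 22,021 computed steps in which two molecules become one, none larger than 28 non-hydrogen atoms, +18.1 kcal/mol is the median correction, and from +16.1 kcal/mol to +19.7 kcal/mol lie four in five; where no class is known, add 18.1 kcal/mol to the electronic reaction energy and keep a margin of 2.0 kcal/mol. That count is mostly of cycloadditions, though, and a whole class of any kind can lie outside its margin, often at about 15 kcal/mol. Counting this class alone, 396 steps give a median correction of +17.4 kcal/mol, four in five between +15.9 kcal/mol and +19.4 kcal/mol; the step told here stands inside that range. The class's rule gives a further step's reaction energy in free energy as its electronic reaction energy plus 17.4 kcal/mol, give or take 2.0 kcal/mol (how far that range reaches from its median); what the margin covers is the correction's spread, not the error of a reaction energy. Here the rule by the count of molecules yields -63.3 kcal/mol and the calculation -65.0 kcal/mol: a gap of 1.7 kcal/mol, inside that rule's margin of 2.0 kcal/mol. With the class's median instead, -81.4 kcal/mol plus 17.4 kcal/mol makes -64.0 kcal/mol, 1.0 kcal/mol away from the computed -65.0 kcal/mol, inside the class's margin of 2.0 kcal/mol; here the class's rule comes nearer.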